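`C[Si](C)(C)O[C:9](=[CH2:1])[O:6][CH2:8]/[CH:4]=[CH:7]/C#N`

I look at the drawing first. C9 carries a trimethylsilyloxy group and is double-bonded to the methylene C1. The oxygen O6 links C9 to the methylene C8. C8 leads to C4, and C4 is double-bonded to C7, which bears the cyano group. I write the step down: `C[Si](C)(C)O[C:9](=[CH2:1])[O:6][CH2:8]/[CH:4]=[CH:7]/C#N>>C[Si](C)(C)O[C:9]([CH2:1][C@@H:7](C#N)[CH:4]=[CH2:8])=[O:6]`. I commit to the bonds: C1-C7 forms and O6-C8 breaks. C9-O6 rises to a double bond, and C8-C4 rises to a double bond. C1-C9 drops to a single bond, and so does C4-C7. As drawn, from left to right, this step is a Claisen-type [3,3]-sigmatropic rearrangement of an allyl vinyl or allyl aryl ether, sulfide or amine. In the calculation, C1, C9, O6, C8, C4 and C7 form a chair at the saddle point.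

How high is the climb? The forecaster reasoned that the silyloxy group on C9 would make O6 readier to release C8. It reasoned that the cyano group on C7 would pair with the electron-rich end at C1 and lower the barrier further, but that pairing is probably mistaken, since the cyano group makes C4, not C7, the electrophilic end. The forecaster thought the new ester carbonyl would outweigh the lost conjugation of the cyano group. The forecaster expected a clearly downhill step.

I need my convention now. Here the level is ωB97M-V/def2-TZVP//B3LYP-D3(BJ)/def2-SVP in the gas phase, energies are told in electronic energy and a barrier is measured from the reactant at its lowest located minimum, save where something else is named. The calculation arrives at a barrier of 26.7 kcal/mol in electronic energy above the reactant at its lowest located minimum at ωB97M-V/def2-TZVP//B3LYP-D3(BJ)/def2-SVP in the gas phase. The blind forecast of 22.0 kcal/mol for the barrier in electronic energy above the reactant at its lowest located minimum at ωB97M-V/def2-TZVP//B3LYP-D3(BJ)/def2-SVP in the gas phase proved 4.7 kcal/mol too low.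

I take the zero-point term next, which leaves a barrier of 25.7 kcal/mol in electronic energy with zero-point energy above the reactant at its lowest located minimum at ωB97M-V/def2-TZVP//B3LYP-D3(BJ)/def2-SVP in the gas phase. Going from electronic energy to electronic energy with zero-point energy at B3LYP-D3(BJ)/def2-SVP in the gas phase moves the barrier, counted from the reactant at its lowest located minimum, by 1.0 kcal/mol: the two values count as about the same. Enthalpy is my next stop, with a barrier of 25.2 kcal/mol in enthalpy above the reactant at its lowest located minimum at ωB97M-V/def2-TZVP//B3LYP-D3(BJ)/def2-SVP in the gas phase. Going from electronic energy to enthalpy at B3LYP-D3(BJ)/def2-SVP in the gas phase lowers the barrier, counted from the reactant at its lowest located minimum, by 1.5 kcal/mol.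

Now free energy. The free energy of activation is the gap in Gibbs energy between the saddle point and the reactant, the quantity that enters a rate. I write down a barrier of 27.0 kcal/mol in free energy (harmonic, 1 atm) above the reactant at its lowest located minimum at ωB97M-V/def2-TZVP//B3LYP-D3(BJ)/def2-SVP in the gas phase. Going from electronic energy to free energy (harmonic, 1 atm) at B3LYP-D3(BJ)/def2-SVP in the gas phase moves the barrier, counted from the reactant at its lowest located minimum, by 0.3 kcal/mol: the two values count as about the same. I switch the treatment of the low modes and get a barrier of 26.5 kcal/mol in free energy (low modes after Grimme, 1 atm) above the reactant at its lowest located minimum at ωB97M-V/def2-TZVP//B3LYP-D3(BJ)/def2-SVP in the gas phase. I move the standard state next, and the harmonic count stands at a barrier of 27.0 kcal/mol in free energy (harmonic, 1 M) above the reactant at its lowest located minimum at ωB97M-V/def2-TZVP//B3LYP-D3(BJ)/def2-SVP in the gas phase. With the low modes treated again, I reach a barrier of 26.5 kcal/mol in free energy (low modes after Grimme, 1 M) above the reactant at its lowest located minimum at ωB97M-V/def2-TZVP//B3LYP-D3(BJ)/def2-SVP in the gas phase.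

From where do I count? The minimum at the reactant end of the path is a starting point of its own, and from it I read a barrier of 23.2 kcal/mol in electronic energy above the minimum at the reactant end of the path at ωB97M-V/def2-TZVP//B3LYP-D3(BJ)/def2-SVP in the gas phase.

Now, where does the step lead? The step has a -31.6 kcal/mol reaction energy in electronic energy between the reactant and the product, each at its lowest located minimum at ωB97M-V/def2-TZVP//B3LYP-D3(BJ)/def2-SVP in the gas phase. The blind forecast of -21.0 kcal/mol for the reaction energy in electronic energy between the reactant and the product, each at its lowest located minimum at ωB97M-V/def2-TZVP//B3LYP-D3(BJ)/def2-SVP in the gas phase proved 10.6 kcal/mol too high. The path has a -34.7 kcal/mol reaction energy in electronic energy between the minima at the two ends of the path at ωB97M-V/def2-TZVP//B3LYP-D3(BJ)/def2-SVP in the gas phase. The path also shows a -33.0 kcal/mol reaction energy in electronic energy between the minima at the two ends of the path at B3LYP-D3(BJ)/def2-SVP in the gas phase.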